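`c1ccc(-[n:3]2[n:8][n:2][c:4](-c3ccoc3)[n:5]2)cc1`

The ring in this molecule has five atoms: N3, N8, N2, C4 and N5. A phenyl group sits on N3, and a furan ring, joined through one of its carbons, sits on C4. N5 carries no substituent and stands between N3 and C4, while N8 and N2 are joined to each other and likewise carry nothing.

The step as drawn is `c1ccc(-[n:3]2[n:8][n:2][c:4](-c3ccoc3)[n:5]2)cc1>>c1ccc([N-:3][N+:5]#[C:4]c2ccoc2)cc1.[N:8]#[N:2]`. The step drawn here, read from left to right, is a loss of dinitrogen from a 2,5-disubstituted tetrazole to a nitrile imine. Two bonds break, C4-N2 and N3-N8. What is left is a chain of N3, N5 and C4 with a formal negative charge on N3, a formal positive charge on N5 and a triple bond between N5 and C4; N8 and N2 leave as dinitrogen.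

The forecaster reasoned that the ring would resist opening and that the dipole left behind would be a costly species to reach. It reasoned that the phenyl group and the furan ring should ease that cost only somewhat. The forecaster argued that a nitrogen-nitrogen single bond should be weaker than a carbon-nitrogen bond. It expected the phenyl group on N3 to take up the electron density left there. N3-N8 should therefore stretch first, with C4-N2 trailing it. Both bonds should still break in a single stage. The forecaster pictured a ring already opened at the transition state and dinitrogen not yet complete; it concluded that the transition state would be central.

The path can now be followed from the reactant end. The level is B3LYP-D3(BJ)/def2-SVP in the gas phase and the energies are given in electronic energy, unless something else is named; a barrier is counted from the minimum at the reactant end of the path. By bond order is meant the Wiberg bond order in the IAO basis. Take the two ring bonds C4-N2 and N3-N8: 26% into the stretch of the path in which the bonds change, the electronic energy at B3LYP-D3(BJ)/def2-SVP in the gas phase stands at 27.9 kcal/mol above the minimum at the reactant end of the path; C4-N2 is 1.41 Å long (bond order 1.10), N3-N8 is 1.85 Å long (0.69).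

Do the two bonds change together or one after the other? The blind forecast that N3-N8 would change before C4-N2 along the path holds: along the path N3-N8 changes before C4-N2. N3-N8 reaches half of its change at 30% of the stretch of the path in which the bonds change, and C4-N2 reaches half of its change at 52% of that stretch.

In how many stages does the path run? The blind forecast that the path would run in one stage holds: along the path the bonds change in one stage.

Where does the transition state lie? The transition state lies at 57% of the stretch of the path in which the bonds change. The blind forecast that the transition state would be central does not hold: judged by how far the bond changes have come, the transition state is late.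

How high is the saddle point? The calculation gives a barrier of 39.0 kcal/mol in electronic energy above the minimum at the reactant end of the path at B3LYP-D3(BJ)/def2-SVP in the gas phase. A second level gives a barrier of 47.4 kcal/mol in electronic energy above the minimum at the reactant end of the path at ωB97M-V/def2-TZVP//B3LYP-D3(BJ)/def2-SVP in the gas phase. The blind forecast of 41.0 kcal/mol for the barrier in electronic energy above the minimum at the reactant end of the path at B3LYP-D3(BJ)/def2-SVP in the gas phase lies 2.0 kcal/mol over the calculated value and counts as a hit.

Look again at C4-N2 and N3-N8: 74% into the stretch of the path in which the bonds change, the electronic energy at B3LYP-D3(BJ)/def2-SVP in the gas phase stands at 34.3 kcal/mol above the minimum at the reactant end of the path; C4-N2 is 2.09 Å long (bond order 0.22), N3-N8 is 2.33 Å long (0.16). At 74% of that stretch the path is not yet at its end: the energy there lies 16.1 kcal/mol above the minimum at the product end of the path. The calculation yields an 18.2 kcal/mol reaction energy in electronic energy between the minima at the two ends of the path at B3LYP-D3(BJ)/def2-SVP in the gas phase.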